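The forecaster saw only the structures, the bonds that change and what was asked. No number of the calculation reached it. The step as drawn is `COC/[CH:5]=[CH:2]/[CH:1]=[CH:8]/C.C[C:6]#[C:9]C#N>>COC[C@H:5]1[CH:2]=[CH:1][C@@H:8](C)[C:6](C)=[C:9]1C#N`. As drawn, from left to right, this step is a Diels-Alder reaction with an alkyne as the dienophile. Partner A is `C/[CH:8]=[CH:1]/[CH:2]=[CH:5]/COC`, which bears C1, C2, C5 and C8, and partner B is `C[C:6]#[C:9]C#N`, which bears C6 and C9. In partner A, C5 carries the methoxymethyl group and C8 carries a methyl group. In partner B, C9 carries the cyano group and C6 carries a methyl group. Two bonds form, C8-C6 and C5-C9. C1-C2 rises to a double bond, and C2-C5 and C8-C1 drop to single bonds. The triple bond C6-C9 becomes a double bond. The product contains a six-membered ring.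

The forecaster reasoned that the cyano group on C9 would pull electron density out of the triple bond. It reasoned that this pull would make C6 the more electrophilic site. The forecaster thought that the methyl group on C6 would slightly counteract the effect. The forecaster judged partner B a decent dienophile and no exceptional one. The forecaster argued that the linear triple bond would have to bend at both carbons at some extra cost. The forecaster thought that the substituents on C5 and C8 would raise the barrier as well. The forecaster inferred its figure for the barrier from these costs. For the geometry, the forecaster expected an unequal pair of forming bonds. C8-C6, to the carbon beta to the cyano group, should be the shorter of the two at the transition state. C5-C9, to the carbon bearing the cyano group, should be the longer one. The forecaster assumed limited charge transfer and moderate energy release, and it concluded that the transition state would be central.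

In the calculation, the path runs in one stage. For the energetics of the step, the level is ωB97M-V/def2-TZVP//B3LYP-D3(BJ)/def2-SVP in the gas phase, the energies are given in electronic energy and a barrier is counted from the separated molecules, unless something else is named. The calculation sets the whole step at a -62.8 kcal/mol reaction energy in electronic energy between the separate, relaxed molecules of the two sides at ωB97M-V/def2-TZVP//B3LYP-D3(BJ)/def2-SVP in the gas phase. To reach the saddle point, the two molecules must pass a barrier that comes to 24.2 kcal/mol in electronic energy above the separated molecules at ωB97M-V/def2-TZVP//B3LYP-D3(BJ)/def2-SVP in the gas phase. The blind forecast of 23.0 kcal/mol for the barrier in electronic energy above the separated molecules at ωB97M-V/def2-TZVP//B3LYP-D3(BJ)/def2-SVP in the gas phase proved 1.2 kcal/mol too low, which counts as a hit. In the frontier orbitals, the gap from the HOMO of partner B to the LUMO of partner A at B3LYP-D3(BJ)/def2-SVP, 7.1 eV, is larger than the gap from the HOMO of partner A to the LUMO of partner B at B3LYP-D3(BJ)/def2-SVP, 4.9 eV.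

Now the geometry of the saddle point. The optimised structure has C8-C6 at 2.17 Å at the transition state. The forecast of 2.20 Å for C8-C6 proved 0.03 Å too long, which counts as a hit. The same structure has C5-C9 at 2.50 Å. The forecast of 2.35 Å for C5-C9 proved 0.15 Å too short, which counts as a hit. The finished ring holds C8-C6 at 1.51 Å at the product end of the path and C5-C9 at 1.52 Å.

The next question concerns the bond orders, and the bond orders are of Wiberg's kind, in the IAO basis and the charges are IAO charges, at B3LYP-D3(BJ)/def2-SVP. The transition state carries a bond order of 0.36 for C8-C6 at the transition state and a bond order of 0.21 for C5-C9. Along the carbon chain of partner A stand a bond order of 1.46 for C8-C1, a bond order of 1.35 for C1-C2 and a bond order of 1.55 for C2-C5. Partner B has a bond order of 2.27 for C6-C9. C8-C6 has made 36% of its change in bond order, and C5-C9 has made 22% of its change in bond order. On average the two forming bonds stand at 29% of their change in bond order. The blind forecast that the transition state would be central does not hold: the saddle point is early.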